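In `Br[C:2]#[N+:3][O-:5].CN(C)C(=O)[C:4]#[N:1]>>CN(C)C(=O)[c:4]1[o:5][n:3][c:2](Br)[n:1]1` two bonds have to be made, C2-N1 and O5-C4, and none has to break outright. The step drawn here, read from left to right, is a 1,3-dipolar cycloaddition of a nitrile oxide to a nitrile.

Notes on the partners. The nitrile oxide is `Br[C:2]#[N+:3][O-:5]`: an unbranched chain of four heavy atoms, with bromine on C2, C2 triple-bonded to N3, and N3 singly bonded to O5. Formal charges as drawn: plus on N3, minus on O5. C2 carries nothing but the bromine and N3, and this partner has no hydrogen anywhere. The nitrile is `CN(C)C(=O)[C:4]#[N:1]`: a cyano group, C4 triple-bonded to N1, with C4 attached to the carbonyl carbon of a dimethylamide group. N1 is the terminal atom and has no substituent. This partner has no formal charges.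

Pairing to keep straight: the ends of the nitrile oxide are C2 and O5, and the atoms of the cyano group are C4 and N1. As drawn, C2 pairs with N1 and O5 pairs with C4. The bromine-bearing carbon is joined to the cyano nitrogen, and the oxygen to the carbon that carries the amide. C2-N3 drops to a double bond in the drawn product, and N1-C4 drops to a double bond as well. N3-O5 is drawn as a single bond on both sides. At the saddle point the reacting atoms form a ring of five atoms: C2, N3, O5, C4 and N1.

The product is `CN(C)C(=O)[c:4]1[o:5][n:3][c:2](Br)[n:1]1`. New in it is a five-membered ring of O5, N3, C2, N1 and C4, neutral as drawn, with bromine on C2 and the dimethylamide group on C4.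

Counted from the separated molecules: electronic energies, gas phase, geometries from B3LYP-D3(BJ)/def2-SVP throughout. +1.9 kcal/mol: by so much this step's barrier moves from B3LYP-D3(BJ)/def2-SVP, 7.1 kcal/mol, to B3LYP-D3(BJ)/def2-TZVP, 9.0 kcal/mol. Eight of ten of the 56 steps of its class computed alike show a move between +1.9 kcal/mol and +3.4 kcal/mol, with a median of +2.6 kcal/mol: this step lies at the lower edge of that span. In eight of ten or more of these steps the class's median, added to the barrier at B3LYP-D3(BJ)/def2-SVP, gave the barrier at B3LYP-D3(BJ)/def2-TZVP to within 0.8 kcal/mol: on a next step of the class computed alike allow for that much. This step's own sum, 9.7 kcal/mol, misses its barrier at B3LYP-D3(BJ)/def2-TZVP by 0.7 kcal/mol: within the allowance; without the median added the miss is 1.9 kcal/mol; this step is itself among the 56 steps counted.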